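In dimethylamine, `C[NH:9][CH3:8]`, the nitrogen N9 carries one hydrogen and two methyl groups, and one of these methyl groups, with its carbon C8, takes part in the reaction while the other stands by unchanged. In the imine, `[H]/[N:5]=[CH:7]\C(C)(C)C`, the carbon C7 carries one hydrogen and a tert-butyl group, whose quaternary carbon is bonded directly to C7, and the nitrogen N5 carries one hydrogen and is joined to C7 by a double bond. Neither molecule bears a formal charge, and neither contains a ring. The product as drawn is `CC(C)(C)[CH:7]([NH:5][CH3:8])[NH:9]C`. Steps of two public data sets, computed anew, with the same pattern of forming, breaking and order-changing bonds between the same elements make up its class.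

Across the carbon-nitrogen double bond of the imine, the amine adds through its nitrogen N9 and its methyl carbon C8, and the hydrogen on N9 stays on N9. Four bonds between the labelled atoms change: two form, one breaks, and one changes its order. C8-N9 breaks, which takes the methyl carbon C8 off the amine nitrogen. N5-C8 forms, and this methyl group now stands on N5, which keeps its hydrogen. C7-N9 forms, and N9 now bears C7, its hydrogen and the methyl group that never took part. C7-N5 drops to a single bond, and C7 now bears two nitrogens, its hydrogen and the tert-butyl group. At the saddle point the reacting atoms C7, N5, C8 and N9 form a ring of four atoms.

The geometries come from B3LYP-D3(BJ)/def2-SVP; the barriers, electronic energies in the gas phase, count from the separated molecules. The barrier of this step: 83.4 kcal/mol at B3LYP/def2-SVP; 74.9 kcal/mol at B3LYP-D3(BJ)/def2-SVP; the move, -8.5 kcal/mol. That move has a median of -6.7 kcal/mol in its class (106 steps computed alike) and runs from -8.1 kcal/mol to -5.1 kcal/mol in eight of ten: this step lies under the lower end of that span. For a next step of this class computed alike: add the class's median to the barrier at B3LYP/def2-SVP and allow for 1.6 kcal/mol: in eight of ten or more of these steps the sum lay that near the barrier at B3LYP-D3(BJ)/def2-SVP. For this step the sum is 76.7 kcal/mol and the barrier at B3LYP-D3(BJ)/def2-SVP 74.9 kcal/mol: 1.8 kcal/mol apart, outside the allowance; without the median added the miss is 8.5 kcal/mol; this step is itself among the 106 steps counted.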